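The bonds that have to be made and broken are read from the reaction as drawn, `CC[C:9](=[O:3])/[C:4](OC(=O)OC)=[C:2](/C)[O:5][SiH3:7]>>CC/[C:9]([O:3][SiH3:7])=[C:4](\OC(=O)OC)[C:2](C)=[O:5]`: O3-Si7 is made and O5-Si7 is broken. The step drawn here, read from left to right, is a 1,5-shift of a silyl group between the two oxygens of a silyl enol ether of a 1,3-dicarbonyl compound. The reactant is an open-chain molecule. C2 carries a methyl group and O5, and O5 carries the silyl group, whose silicon Si7 bears three hydrogen atoms. C2 is doubly bonded to C4, and this carbon-carbon double bond with O5 on it is the enol ether part of the molecule. C4 bears the oxygen of a methyl carbonate group, and its remaining bond goes to C9. C9 is a ketone carbon: it is doubly bonded to O3 and carries an ethyl group. The two oxygens stand at the two ends of a chain of five atoms, O3, C9, C4, C2 and O5, with three carbons between them. Si7 passes from one end of this chain to the other with its three hydrogen atoms. Four further bonds along the chain change in the same step. C9-C4 rises to a double bond, and C2-O5 rises to a double bond. O3-C9 drops to a single bond, and C4-C2 drops to a single bond. The methyl carbonate group, the ethyl group and the methyl group stay on their carbons. New in the product are a silyl enol ether on the ethyl side, with O3 on C9, and a ketone on the methyl side, with O5 on C2. The geometries come from B3LYP-D3(BJ)/def2-SVP; the barriers, electronic energies in the gas phase, count from the reactant at its lowest located minimum. At B3LYP/def2-SVP this step's barrier is 5.9 kcal/mol, at B3LYP-D3(BJ)/def2-SVP 5.3 kcal/mol: a move by -0.6 kcal/mol. In its class, 100 steps computed alike, the same change comes to -0.3 kcal/mol in the median and to between -0.9 kcal/mol and +0.4 kcal/mol in eight of ten: this step lies inside that span. Between B3LYP/def2-SVP and B3LYP-D3(BJ)/def2-SVP the class's median move is small, -0.3 kcal/mol: on a next step of this class computed alike it is the allowance that counts: 0.7 kcal/mol around the barrier at B3LYP/def2-SVP with the median added, as in eight of ten or more of these steps. For this step too the sum came within the allowance: 5.6 kcal/mol, 0.3 kcal/mol from its barrier at B3LYP-D3(BJ)/def2-SVP; taken as it is, the barrier at B3LYP/def2-SVP misses that at B3LYP-D3(BJ)/def2-SVP by 0.6 kcal/mol; this step is one of the 100 steps counted.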